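`C[C:5]1=[N:4][C:9](=O)[C:3](C)=N1`

The ring of atoms where the bonds change has four members at the saddle point, C5, N4, C9 and C3, in the step `C[C:5]1=[N:4][C:9](=O)[C:3](C)=N1>>C[C:5]1([N:4]=[C:9]=O)N=[C:3]1C`. A carbon-carbon bond forms, a carbon-carbon bond breaks, a carbon-nitrogen single bond becomes a double bond and a carbon-nitrogen double bond becomes a single bond: this step and the other members of its class, steps that start from one molecule, taken from two public data sets and computed anew, share this pattern of bonds. Of a structure only the changing bonds, and which of them have an atom in common, decide on membership; 10 non-hydrogen atoms is the largest member's size.

Start with the reactant: one molecule, a ring of five atoms made up of C5, N4, C9, C3 and one unlabelled nitrogen. C5 carries a methyl group, is double-bonded to N4 as drawn, and has a single bond to the unlabelled nitrogen. N4 has only C5 and C9 as neighbours, and its bond to C9 is drawn single. C9 is a carbonyl carbon with its oxygen outside the ring, and a single bond links it to C3. C3 carries the second methyl group and a double bond to the unlabelled nitrogen. In the step, C5-C3 forms and C9-C3 breaks. C9-N4 rises to a double bond and C5-N4 drops to a single bond. New in the product is a ring of three atoms: C5, C3 and the unlabelled nitrogen. C5 now bears its methyl group and an isocyanate group attached through N4.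

The two barriers are taken from the minimum at the reactant end of the path; one level serves throughout, B3LYP-D3(BJ)/def2-SVP in the gas phase, for geometries and harmonic frequencies too; in this class one molecule passes through the saddle point. Zero-point energy is what a molecule's vibrations keep at absolute zero; a barrier takes in its change from starting point to saddle point. This step's barrier: 69.2 kcal/mol in electronic energy, 66.5 kcal/mol with zero-point energy; the correction is -2.7 kcal/mol. Counted over 139 of the class's steps, the correction has a median of -2.6 kcal/mol; the middle four fifths reach from -3.7 kcal/mol to -1.7 kcal/mol; the step told here lies inside that range. Taking 2.6 kcal/mol off the electronic barrier of each of these steps gave the one with zero-point energy to within 1.1 kcal/mol in at least four cases in five: the margin to keep. Tried on this step: 69.2 kcal/mol with 2.6 kcal/mol taken off comes to 66.6 kcal/mol; the calculation gives 66.5 kcal/mol: 0.1 kcal/mol off, inside the margin.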